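The question: how high is the barrier of the step `CC(C)(C)[N:3]=[N+:8]=[N-:9].C[C:5](C=O)=[CH2:6]>>CC(C)(C)[N:3]1[N:8]=[N:9][C@:5](C)(C=O)[CH2:6]1`, and what does that number depend on?

Five atoms form the ring in which the bonds change: N3, N8 and N9 of the azide `CC(C)(C)[N:3]=[N+:8]=[N-:9]`, and C5 and C6 of the alkene `[CH2:6]=[C:5](C)C=O`. N3 carries the tert-butyl group and stands at one end of the azide chain, N9 at the other. C5 carries a methyl group and the carbonyl group, and C6 is the methylene end. Two bonds form, N3-C6 and N9-C5, and the ring closes. N3-N8 drops to a single bond, and C6-C5 drops to a single bond. At the transition state the carbonyl group on C5 stands s-cis, its oxygen on the same side of its bond to C5 as the double bond C6-C5. As drawn, from left to right, this step is a 1,3-dipolar cycloaddition of an azide to an alkene.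

From which starting point is the barrier counted? What does each level of theory give on the same geometries? What happens to it in a continuum solvent? Where does the step lead?

For the answers, unless something else is named, an energy here is an electronic energy at ωB97M-V/def2-TZVP on geometries from B3LYP-D3(BJ)/def2-SVP in the gas phase and a barrier is counted from the separated molecules. The calculation gives a barrier of 17.8 kcal/mol at ωB97M-V/def2-TZVP//B3LYP-D3(BJ)/def2-SVP in the gas phase, in electronic energy, above the separated molecules for the saddle point.

The two partners also form a complex, the minimum at the reactant end of the path, and that minimum is a second starting point. From it the same saddle point has a barrier of 19.6 kcal/mol at ωB97M-V/def2-TZVP//B3LYP-D3(BJ)/def2-SVP in the gas phase, in electronic energy, above the complex of the two partners. The gap between the two zeros can also be read at the level of the geometries. Counted from the complex of the two partners the barrier in electronic energy at B3LYP-D3(BJ)/def2-SVP in the gas phase is 4.4 kcal/mol higher than counted from the separated molecules. One caution: in a basis of this size each partner borrows the other's basis functions once the two are close, which lowers the complex and the transition state by a few kcal/mol against the separated molecules (basis-set superposition).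

Next comes the level of theory, with the structures held fixed. Level after level on the same structures (the saddle point and the minima on both sides, from B3LYP-D3(BJ)/def2-SVP), the barrier in electronic energy above the separated molecules in the gas phase reads 11.6 kcal/mol at B3LYP-D3(BJ)/def2-SVP, 19.2 kcal/mol at B3LYP/6-31G(d), 11.1 kcal/mol at PBE0-D3(BJ)/def2-SVP, 19.8 kcal/mol at ωB97X-D/def2-TZVP and 17.8 kcal/mol at ωB97M-V/def2-TZVP. Set against the geometries' own level, in electronic energy in the gas phase, the change from B3LYP-D3(BJ)/def2-SVP to B3LYP/6-31G(d)//B3LYP-D3(BJ)/def2-SVP raises the barrier, counted from the separated molecules, by 7.6 kcal/mol. Next, in electronic energy in the gas phase, the change from B3LYP-D3(BJ)/def2-SVP to PBE0-D3(BJ)/def2-SVP//B3LYP-D3(BJ)/def2-SVP moves the barrier, counted from the separated molecules, by 0.5 kcal/mol: the two values count as about the same. In the last comparison of this series, in electronic energy in the gas phase, the change from B3LYP-D3(BJ)/def2-SVP to ωB97X-D/def2-TZVP//B3LYP-D3(BJ)/def2-SVP raises the barrier, counted from the separated molecules, by 8.2 kcal/mol.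

Last comes the solvent, in four continuum models on the same structures at the level of the geometries. For one solvent, going from the gas phase to a conductor-like polarizable continuum model of acetonitrile at B3LYP-D3(BJ)/def2-SVP, in electronic energy, raises the barrier, counted from the separated molecules, by 1.6 kcal/mol, and going from the gas phase to the SMD (solvation model based on density) continuum model of acetonitrile at B3LYP-D3(BJ)/def2-SVP, in electronic energy, moves the barrier, counted from the separated molecules, by 0.5 kcal/mol: the two values count as about the same. For the other, going from the gas phase to a conductor-like polarizable continuum model of toluene at B3LYP-D3(BJ)/def2-SVP, in electronic energy, moves the barrier, counted from the separated molecules, by 0.9 kcal/mol: the two values count as about the same, and going from the gas phase to the SMD (solvation model based on density) continuum model of toluene at B3LYP-D3(BJ)/def2-SVP, in electronic energy, moves the barrier, counted from the separated molecules, by 0.1 kcal/mol: the two values count as about the same.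

Now the end of the path, `CC(C)(C)N1C[C@@](C)(C=O)N=N1`, with its closed ring. The step has a -18.3 kcal/mol reaction energy at B3LYP-D3(BJ)/def2-SVP in the gas phase, in electronic energy, between the minima at the two ends of the path. It also has a -24.2 kcal/mol reaction energy at ωB97M-V/def2-TZVP//B3LYP-D3(BJ)/def2-SVP in the gas phase, in electronic energy, between the minima at the two ends of the path.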